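`FC(F)(F)[C:8]1=[CH:7][C@H:6](c2ccccc2Cl)[O:1]1`

Bonds to make and break between O1, C6, C7 and C8, read off this drawing: `FC(F)(F)[C:8]1=[CH:7][C@H:6](c2ccccc2Cl)[O:1]1>>FC(F)(F)[C:8](/[CH:7]=[CH:6]/c1ccccc1Cl)=[O:1]`. The step drawn here, read from left to right, is a four-electron ring opening of a 2H-oxete.

The left-hand molecule is a ring of four atoms, one oxygen and three carbons, with one double bond in it. The right-hand molecule is an open-chain enone, with C8 as its carbonyl carbon and O1 as its carbonyl oxygen. The two sides are isomers: the same atoms, connected differently. O1-C6 breaks, and on the right O1 and C6 share no bond at all. That is the one bond lost outright, and no pair of atoms that stands apart on the left is newly joined on the right. O1-C8, single on the left, rises to a double bond and is the new carbonyl. C7-C6, also single on the left, rises to a double bond and is the new alkene. C8-C7, the ring's double bond, drops to a single bond. The trifluoromethyl group sits on C8, right beside the new carbonyl. C6 carries a hydrogen and an ortho-chlorophenyl group, and C7 carries a hydrogen. On the left C6 is a stereocentre, drawn as one configuration. On the right that stereocentre is gone, and C7-C6 is drawn trans, with the aryl ring and C8 on opposite sides of the new alkene.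

Each reaction energy is the difference between the reactant and the product, each at its lowest located minimum: what the product side has, less what the reactant side has; throughout this class one molecule becomes another; everything here is at B3LYP-D3(BJ)/def2-SVP in the gas phase, the geometries and harmonic frequencies too. This step's reaction energy: -31.2 kcal/mol in electronic energy, -31.4 kcal/mol with zero-point energy; the correction is -0.2 kcal/mol. The correction is a change in zero-point energy, the energy that every vibration keeps even at absolute zero: no molecule is gained or lost here, so the correction reflects stiffer or softer vibrations, not more or fewer of them. Across all classes, over 14,077 computed steps in which one molecule becomes another (none larger than 26 non-hydrogen atoms), the correction has a median of 0.0 kcal/mol, and four in five lie between -0.9 kcal/mol and +1.8 kcal/mol; for any such step of a class not counted here the electronic reaction energy stands as the estimate; margin 1.8 kcal/mol. Narrowed to this class (319 counted steps) the median correction is -0.5 kcal/mol and four in five fall between -0.9 kcal/mol and -0.2 kcal/mol; this step's own correction lies at the upper end of that range. To estimate the reaction energy with zero-point energy of a further step of this class, take 0.5 kcal/mol off its electronic reaction energy and allow 0.4 kcal/mol, as far as that range reaches from the median; the margins told here describe the correction's spread, not the reaction energy's accuracy. Worked on this step, the rule by the count of molecules keeps -31.2 kcal/mol; computed: -31.4 kcal/mol; 0.2 kcal/mol apart, inside the count's margin of 1.8 kcal/mol. By the class's median, -31.2 kcal/mol less 0.5 kcal/mol, the estimate for this step is -31.7 kcal/mol: a gap of 0.3 kcal/mol to the computed -31.4 kcal/mol, inside the class's margin of 0.4 kcal/mol; here the coarser rule comes nearer.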